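What can be read off the drawing before any energy is asked for? The nucleophile `C[S-:7]` is a sulfur anion, S7, that carries one methyl group and the formal negative charge. The electrophile `Cc1ccc([CH2:8][Br:4])cc1` has a methylene carbon, C8, bonded to Br4, to two hydrogens and to a benzene ring; a methyl group sits on that ring opposite the methylene arm. In the step `C[S-:7].Cc1ccc([CH2:8][Br:4])cc1>>Cc1ccc([CH2:8][S:7]C)cc1.[Br-:4]` the bond S7-C8 forms and the bond C8-Br4 breaks, which leaves the sulfide `CSCc1ccc(C)cc1` and `[Br-]`.

How high should the climb be, judged from the drawing alone? The forecaster reasoned that the ring next to the reacting carbon would stabilise a partly positive, partly flattened carbon at the saddle point. It thought that the methyl group on the ring would help a little in the same direction. A soft, polarisable sulfur anion was expected to pair well with the carbon-bromine bond, and bromide was expected to leave easily. For the reaction energy, the forecaster argued that a stronger carbon-sulfur bond would replace a weaker carbon-bromine bond. It reasoned further that bromide would carry the charge more comfortably than sulfur, and that the continuum would stabilise both anions and keep the release of energy moderate.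

A number means nothing until its convention is fixed. The convention is this: unless something else is named, an energy here is an electronic energy at ωB97M-V/def2-TZVP on geometries from B3LYP-D3(BJ)/ma-def2-SVP (with p functions on hydrogen) in a conductor-like polarizable continuum model of acetonitrile, and a barrier is counted from the complex of the two partners; the geometries were optimised in that medium too. On those terms the saddle point stands as an 8.0 kcal/mol barrier in electronic energy above the complex of the two partners at ωB97M-V/def2-TZVP//B3LYP-D3(BJ)/ma-def2-SVP (with p functions on hydrogen) in a conductor-like polarizable continuum model of acetonitrile. The blind forecast of 12.0 kcal/mol for the barrier in electronic energy above the complex of the two partners at ωB97M-V/def2-TZVP//B3LYP-D3(BJ)/ma-def2-SVP (with p functions on hydrogen) in a conductor-like polarizable continuum model of acetonitrile came out 4.0 kcal/mol too high. Concerning the two ends of the path, the blind forecast of -24.0 kcal/mol for the reaction energy in electronic energy between the minima at the two ends of the path at ωB97M-V/def2-TZVP//B3LYP-D3(BJ)/ma-def2-SVP (with p functions on hydrogen) in a conductor-like polarizable continuum model of acetonitrile came out 15.6 kcal/mol too high.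

Is that the only number this saddle point can bear? What has to be known next is the kind of energy. With the vibrational ground level included, going from electronic energy to electronic energy with zero-point energy at B3LYP-D3(BJ)/ma-def2-SVP (with p functions on hydrogen) in a conductor-like polarizable continuum model of acetonitrile moves the barrier, counted from the complex of the two partners, by 0.4 kcal/mol, which counts as about the same. For the thermal step beyond that, going from electronic energy to enthalpy at B3LYP-D3(BJ)/ma-def2-SVP (with p functions on hydrogen) in a conductor-like polarizable continuum model of acetonitrile moves the barrier, counted from the complex of the two partners, by 0.9 kcal/mol, which counts as about the same. Then comes the free energy with every mode taken as harmonic: going from electronic energy to free energy (harmonic, 1 atm) at B3LYP-D3(BJ)/ma-def2-SVP (with p functions on hydrogen) in a conductor-like polarizable continuum model of acetonitrile raises the barrier, counted from the complex of the two partners, by 1.9 kcal/mol. How are the softest vibrations treated? With them handled otherwise, going from electronic energy to free energy (low modes after Grimme, 1 atm) at B3LYP-D3(BJ)/ma-def2-SVP (with p functions on hydrogen) in a conductor-like polarizable continuum model of acetonitrile moves the barrier, counted from the complex of the two partners, by 0.4 kcal/mol, which counts as about the same.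

One more choice remains. For dissolved species the standard state is the reference concentration at which each species is counted, in place of the reference pressure of a gas. With that choice made, the calculation arrives at an 8.4 kcal/mol barrier in free energy (low modes after Grimme, 1 M) above the complex of the two partners at ωB97M-V/def2-TZVP//B3LYP-D3(BJ)/ma-def2-SVP (with p functions on hydrogen) in a conductor-like polarizable continuum model of acetonitrile.

Which level was asked is the last thing to know, with the structures left untouched: with the saddle point and the minima on both sides kept as optimised at B3LYP-D3(BJ)/ma-def2-SVP (with p functions on hydrogen), the barrier in electronic energy above the complex of the two partners in a conductor-like polarizable continuum model of acetonitrile comes to 3.1 kcal/mol at B3LYP-D3(BJ)/ma-def2-SVP (with p functions on hydrogen), 6.8 kcal/mol at M06-2X/def2-TZVP, 5.1 kcal/mol at PBE0-D3(BJ)/def2-TZVP and 8.0 kcal/mol at ωB97M-V/def2-TZVP.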